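`CO[C-:2]([CH:1]=[CH2:3])[N+:9]#[C:5]C>>CO[C:2]1=[CH:1][CH2:3][C:5](C)=[N:9]1`

`C[Si](C)(C)O[C-:2]([CH:1]=[CH2:3])[N+:9]#[C:5]C>>C[Si](C)(C)O[C:2]1=[CH:1][CH2:3][C:5](C)=[N:9]1`

The pair shown is made of two reactions of a single class: each time, from left to right as drawn, a 1,5-electrocyclisation of a C-vinyl nitrile ylide.

In the methoxy member and in the trimethylsiloxy member alike, the left-hand side is an open chain of five atoms, C3, C1, C2, N9 and C5 in that sequence, with a methyl group on C5. C3 and C1 are joined by a double bond, C2 carries a formal negative charge, N9 carries a formal positive charge, and N9 is joined to C5 by a triple bond. The right-hand side of each reaction is a neutral five-membered ring of the same atoms, closed by the C5-C3 bond, which the left-hand side lacks. C2-C1 rises to a double bond and C1-C3 drops to a single bond. The carbon-nitrogen triple bond of the chain is a double bond in the ring. Both formal charges are gone, and no pair of bonded atoms is separated on the right-hand side. The one group that is changed is the group on C2: the methoxy group in the methoxy member, the trimethylsiloxy group in the trimethylsiloxy member. On each side it is bonded through oxygen to C2, an atom of the C2-C1 bond, and C1 lies between C2 and C3, an end of the new bond.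

Right-hand side less left-hand side, taken between the reactant and the product, each at its lowest located minimum: that is either member's reaction energy; the four numbers rest on the structures optimised at B3LYP-D3(BJ)/def2-SVP, on which the harmonic frequencies are computed at the same level; a difference of 1.0 kcal/mol or less is too close to call; above that, the lower reaction energy is the more negative or less positive one; the reaction energies compared come from the single level B3LYP-D3(BJ)/def2-SVP, for the gas phase; each free energy is that of ideal gases at 1 atm and 298.15 K. In electronic energy, -45.8 kcal/mol is computed as the reaction energy of the methoxy member, -46.6 kcal/mol as that of the trimethylsiloxy member; the two differ by 0.8 kcal/mol: too close to call. The methoxy member has a reaction energy of -41.8 kcal/mol in free energy, the trimethylsiloxy member one of -43.4 kcal/mol; the difference comes to 1.6 kcal/mol, and the lower value belongs to the trimethylsiloxy member. The difference, the trimethylsiloxy member's reaction energy less the methoxy member's, is itself a reaction energy: that of a formal exchange, the trimethylsiloxy member's reaction run forwards and the methoxy member's run backwards. Between electronic energy and free energy the shifts in reaction energy are +4.0 kcal/mol for the methoxy member, +3.2 kcal/mol for the trimethylsiloxy member; the difference reads -0.8 kcal/mol in electronic energy and -1.6 kcal/mol in free energy and so changes by 0.8 kcal/mol. For 112 counted pairs from 98 reactions of the class, the median sizes are 3.9 kcal/mol for the shift of a reaction energy and 0.6 kcal/mol for the change of a difference; in eight pairs out of ten the change stays at 1.1 kcal/mol or less; a lower member can be named in electronic energy in 81 pairs: in free energy the same member is lower in 78, the other in none, and the call is too close in 3; this pair is one of the pairs counted for the class. Looking ahead to the next pair of this class, the difference in electronic energy is kept as the estimate in free energy, with 1.1 kcal/mol either way covering eight cases out of ten; of the 81 ranked pairs the ranking survives in 78; for a single reaction energy the median shift is 3.9 kcal/mol: at least twice a difference's 0.6 kcal/mol; the counts compare one setting with the other and give no verdict on the harmonic treatment. This pair: a change of 0.8 kcal/mol in the difference, within the 1.1 kcal/mol that covers eight pairs in ten; the call is too close in electronic energy; in free energy the lower reaction energy belongs to the trimethylsiloxy member.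

How often such an estimate holds was counted on some computed cases of the class; for further cases it may hold less often.

The electronic reaction energies are better taken from ωB97M-V/def2-TZVP, which on the same geometries gives -54.4 kcal/mol for the methoxy member and -54.5 kcal/mol for the trimethylsiloxy member.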